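Which bonds have to be made and which broken, and between which labelled atoms? Read them off the reaction: `O=c1o[cH:1][cH:2][c:4](C(F)(F)F)[cH:7]1.FC(F)(F)[C:3]#[CH:9]>>O=C1O[C@H:1]2[CH:2]=[C:4](C(F)(F)F)[C@@H:7]1[C:3](C(F)(F)F)=[CH:9]2`. As drawn, from left to right, this step is a Diels-Alder reaction of a 2-pyrone with an alkyne. Two bonds form, C7-C3 and C1-C9, and none of the drawn bonds breaks outright. What does each partner bring? The pyrone is a ring of six atoms: the carbonyl carbon, the ring oxygen, C1, C2, C4 and C7. C1 carries a hydrogen and is bonded to the ring oxygen. C7 carries a hydrogen and is bonded to the carbonyl carbon. C4, the neighbour of C7, bears a trifluoromethyl group, and C2 bears a hydrogen. In the alkyne, C3 bears another trifluoromethyl group and C9 a hydrogen. Which alkyne carbon meets which pyrone carbon? As drawn, C3 bonds to C7, and C9 bonds to C1. And the bonds between those atoms? C2-C1 drops to a single bond, C7-C4 drops to a single bond, C4-C2 rises to a double bond, and C3-C9 drops to a double bond. What does the product look like? It is a bridged system: C1 and C7 are joined by three bridges of two atoms each, namely C2 with C4, C9 with C3, and the ring oxygen with the carbonyl carbon. C7 has C3 and C4 as neighbours, each bearing a trifluoromethyl group, and C1 and C7 are both drawn as stereocentres. Each barrier stands above the separated molecules; the geometries are those optimised in the gas phase, and a solvent model enters by single-point energies on them; all barriers rest on electronic energies from B3LYP-D3(BJ)/def2-SVP. The barrier of this step is 15.2 kcal/mol in the gas phase, 14.9 kcal/mol in a conductor-like polarizable continuum model of acetonitrile; that makes a shift of -0.3 kcal/mol. With 389 steps of this class counted, the barrier shifts by a median of +1.3 kcal/mol, in eight of ten steps by +0.4 kcal/mol to +2.2 kcal/mol; this step belongs to those counted and lies below that span. When a further step of the class is taken up, add 1.3 kcal/mol to its barrier in the gas phase to estimate the one in the conductor-like model of acetonitrile; the margin on that is 0.9 kcal/mol, the farthest that the span runs from its median; the margin speaks of the shift alone and leaves open whether the continuum model is right; with 0.9 kcal/mol of margin on 1.3 kcal/mol, eight cases of ten share the sign of the shift, while its size runs from +0.4 kcal/mol to +2.2 kcal/mol. This step's barrier by the rule is 15.2 kcal/mol plus 1.3 kcal/mol, which is 16.5 kcal/mol; the barrier computed in the conductor-like model of acetonitrile is 14.9 kcal/mol; the gap, 1.6 kcal/mol, lies outside the margin; without the 1.3 kcal/mol of the rule the gap is 0.3 kcal/mol, the smaller of the two: here the 1.3 kcal/mol takes the estimate further off.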